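How high is the barrier in this step? That is your question, and the answer comes at the end of a walk through the drawing, which we take first.

`C1=C(c2cc3cccc([CH:5]=[O:6])c3o2)C2CCN1CC2.[FeH2:7]<-1<-2(<-[C-]#[O+])<-[P](CC[NH:8]2CC[P:3]1(C(C)C)C(C)C)(C(C)C)C(C)C>>[FeH+:7]<-1<-2(<-[NH:8](CC[P:3]1(C(C)C)C(C)C)CC[P]2(C(C)C)C(C)C)<-[C-]#[O+].C1=C(c2cc3cccc([CH2:5][O-:6])c3o2)C2CCN1CC2`

In kind, the step is a hydride transfer from iron to a carbonyl carbon, which gives an ion pair. Read the partners one by one, beginning with the organic one. Its aldehyde carbon C5, bonded to O6, sits on the benzene part of a benzofuran, and the furan part carries a bicyclic amine with a carbon-carbon double bond. The coordinates and energies are those of a neural network potential, OrbMol v2. Now turn to the metal partner. At the start Fe7 holds carbon monoxide and an amine pincer with two diisopropylphosphino arms. Besides those, Fe7 carries the hydrogens H7a and H7b, and N8 carries H8. P3 and N8 are joined by a chain of two carbons, and with Fe7 that chain forms a ring; a second chain does the same for the other phosphorus. As drawn, C5-H7a forms while Fe7-H7a breaks. H7b stays on Fe7 and H8 stays on N8 throughout, and at its end the drawing writes a positive charge on Fe7 and a negative charge on O6.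

Some things stay open on paper. How do the partners lie before the hydrogen moves? At the start the two molecules form a single complex. Which spin state does the iron take? All three points were computed with paired spins, as a singlet. Where does O6 end up? The step ends at an ion pair, in which O6 is held by H8 on N8. Does H7a part from Fe7 entirely? It is not drawn, but at the end H7a is still held by Fe7 as well.

Take the shape next. No bond lengths are given for the start and the end, as too few were checked. Begin with the atoms in motion. C5-H7a comes to 1.65 Å at the top of the barrier, and Fe7-H7a stands at 1.63 Å at the top of the barrier. Then look at the oxygen and its neighbours. O6···H8 is 1.85 Å at the top of the barrier, and N8-H8 measures 1.03 Å at the top of the barrier. O6-C5 is 1.25 Å at the top of the barrier. The metal keeps its other partners. Fe7-H7b stands at 1.55 Å at the top of the barrier. Fe7-N8 is 2.08 Å at the top of the barrier, and Fe7-P3 is 2.20 Å at the top of the barrier.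

OrbMol v2 aims to copy ωB97M-V/def2-TZVPD; a small network taught at that level on similar steps corrected its electronic energies. Now we come back to your question. Gas-phase electronic energy is meant, measured from the starting form. The step passes over a 2.4 kcal/mol barrier. The barrier counts from a single arrangement and conformer of the partners, and a lower one is not ruled out. The final form faces a return barrier of 5.1 kcal/mol. Counted from the start, the final form is 2.7 kcal/mol lower. One barrier of the step, forward or back, is near the error of the method. Zero-point energy is not part of the electronic energies, and a hydrogen moves in this step. Just this one step of the cycle was calculated.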